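`COc1ccc(-[n:4]2[n:9][c:6](C)[o:1][c:3]2=O)cc1`

A: The ring has five atoms: O1, C3, N4, N9 and C6. C3 carries a carbonyl oxygen outside the ring, C6 carries a methyl group, and N4 carries a para-methoxyphenyl group.

B: And the step as drawn?

A: The step is `COc1ccc(-[n:4]2[n:9][c:6](C)[o:1][c:3]2=O)cc1>>COc1ccc([N-:4][N+:9]#[C:6]C)cc1.O=[C:3]=[O:1]`. As drawn, from left to right, this step is a loss of carbon dioxide from a 1,3,4-oxadiazol-2(3H)-one to a nitrile imine.

B: Which bonds go?

A: C6-O1 and N4-C3 break. C3, O1 and the carbonyl oxygen leave as carbon dioxide, and N4, N9 and C6 remain as the nitrile imine.

B: What would one expect from the structures alone?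

A: The forecaster reasoned that carbon dioxide would gain a second strong carbon-oxygen pi bond. It expected the nitrile imine to be a high-energy dipole, so the fragmentation should be uphill on the electronic surface. The forecaster thought the para-methoxyphenyl group would delocalize negative charge on N4. It thought the methyl group on C6 would give mild donation to the cationic end.

B: And the barrier?

A: The forecaster expected a barrier above the reaction energy, because two ring bonds would break with no new bond to compensate. It thought aryl conjugation would lower that barrier somewhat.

B: Then let us have the numbers. On what convention?

A: The level is ωB97M-V/def2-TZVP//B3LYP-D3(BJ)/def2-SVP in the gas phase and the energies are given in electronic energy, unless something else is named; a barrier is counted from the reactant at its lowest located minimum. For this saddle point the calculation gives a barrier of 60.2 kcal/mol in electronic energy above the reactant at its lowest located minimum at ωB97M-V/def2-TZVP//B3LYP-D3(BJ)/def2-SVP in the gas phase. The blind forecast of 40.0 kcal/mol for the barrier in electronic energy above the reactant at its lowest located minimum at ωB97M-V/def2-TZVP//B3LYP-D3(BJ)/def2-SVP in the gas phase was 20.2 kcal/mol too low.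

B: That is the bare electronic figure. What comes next?

A: Zero-point energy is the vibrational energy that a molecule keeps even in its lowest vibrational state. With it included, the computed climb comes to a barrier of 56.6 kcal/mol in electronic energy with zero-point energy above the reactant at its lowest located minimum at ωB97M-V/def2-TZVP//B3LYP-D3(BJ)/def2-SVP in the gas phase. In enthalpy the saddle point stands at a barrier of 57.5 kcal/mol in enthalpy above the reactant at its lowest located minimum at ωB97M-V/def2-TZVP//B3LYP-D3(BJ)/def2-SVP in the gas phase.

B: And free energy?

A: The harmonic treatment yields a barrier of 54.7 kcal/mol in free energy (harmonic, 1 atm) above the reactant at its lowest located minimum at ωB97M-V/def2-TZVP//B3LYP-D3(BJ)/def2-SVP in the gas phase. With the low modes handled after Grimme, the calculation has a barrier of 55.3 kcal/mol in free energy (low modes after Grimme, 1 atm) above the reactant at its lowest located minimum at ωB97M-V/def2-TZVP//B3LYP-D3(BJ)/def2-SVP in the gas phase.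

B: Does the standard state enter?

A: On the other standard state the two treatments read as a barrier of 54.7 kcal/mol in free energy (harmonic, 1 M) above the reactant at its lowest located minimum at ωB97M-V/def2-TZVP//B3LYP-D3(BJ)/def2-SVP in the gas phase and a barrier of 55.3 kcal/mol in free energy (low modes after Grimme, 1 M) above the reactant at its lowest located minimum at ωB97M-V/def2-TZVP//B3LYP-D3(BJ)/def2-SVP in the gas phase.

B: From where else can the count start?

A: The minimum at the reactant end of the path is a starting point of its own, and from it comes a barrier of 60.2 kcal/mol in electronic energy above the minimum at the reactant end of the path at ωB97M-V/def2-TZVP//B3LYP-D3(BJ)/def2-SVP in the gas phase.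

B: Where does the step lead?

A: The path ends with a reaction energy in electronic energy between the minima at the two ends of the path at ωB97M-V/def2-TZVP//B3LYP-D3(BJ)/def2-SVP in the gas phase that comes to 45.4 kcal/mol. The calculation also holds a reaction energy in electronic energy between the minima at the two ends of the path at B3LYP-D3(BJ)/def2-SVP in the gas phase that comes to 38.8 kcal/mol. The fragments have a reaction energy in electronic energy between the separate, relaxed molecules of the two sides at ωB97M-V/def2-TZVP//B3LYP-D3(BJ)/def2-SVP in the gas phase that comes to 50.2 kcal/mol. The blind forecast of 21.0 kcal/mol for the reaction energy in electronic energy between the separate, relaxed molecules of the two sides at ωB97M-V/def2-TZVP//B3LYP-D3(BJ)/def2-SVP in the gas phase was 29.2 kcal/mol too low.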